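`COc1ccc([C:5]2=[CH:7][C@H:8]3O[C@@H:2]2[CH:9]=[CH:4]3)cc1>>COc1ccc([C:5]#[CH:7])cc1.o1[cH:8][cH:4][cH:9][cH:2]1`

`Fc1cc(F)cc([C:5]2=[CH:7][C@@H:8]3O[C@H:2]2[CH:9]=[CH:4]3)c1>>Fc1cc(F)cc([C:5]#[CH:7])c1.o1[cH:8][cH:4][cH:9][cH:2]1`

The two reactions drawn here belong to one class: read from left to right, each is a retro-Diels-Alder loss of an alkyne from a 7-oxanorbornadiene to a furan.

The 4-methoxyphenyl member and the 3,5-difluorophenyl member differ in one group, the substituted benzene ring on C5. In the 4-methoxyphenyl member that ring carries a methoxy group para to C5; in the 3,5-difluorophenyl member it carries two fluorine atoms, both meta to C5. The rest of the two reactants is drawn alike. Each reactant is a bicycle of six ring carbons and one ring oxygen. C2 and C8 are the bridgeheads, and the oxygen links them as a one-atom bridge. Two two-carbon bridges link them as well: C5 and C7, joined by a double bond, with C5 on C2 and C7 on C8; and C9 and C4, joined by a double bond, with C9 on C2 and C4 on C8. Two bonds break in both reactions, C8-C7 and C2-C5, and no bond forms as drawn. C8-C4 rises to a double bond, C9-C2 rises to a double bond, and C4-C9 drops to a single bond. C5 is one end of the breaking bond C2-C5, so the varied ring sits directly on a reacting atom; the methoxy group and the fluorine atoms stand on that ring, beyond the atom attached to C5. One product is furan, its ring made of the oxygen with C2, C9, C4 and C8. The other is a terminal alkyne with a C5-C7 triple bond, C5 still bearing the member's benzene ring.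

Every barrier below is computed at B3LYP-D3(BJ)/def2-SVP in the gas phase; either member's barrier starts from the reactant at its lowest located minimum; each structure is optimised at B3LYP-D3(BJ)/def2-SVP, and the harmonic frequencies are computed on it at the same level; no lower barrier is named where the two lie within 1.0 kcal/mol; for the free energies every molecule counts as an ideal gas at 1 atm and 298.15 K.

In electronic energy the barrier is 35.9 kcal/mol for the 4-methoxyphenyl member and 35.0 kcal/mol for the 3,5-difluorophenyl member; the gap, 0.9 kcal/mol, is too close to call.

The 4-methoxyphenyl member comes to a barrier of 32.2 kcal/mol in free energy, the 3,5-difluorophenyl member to one of 30.9 kcal/mol, a gap of 1.3 kcal/mol with the 3,5-difluorophenyl member as the lower.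

The barriers move by -3.7 kcal/mol for the 4-methoxyphenyl member and by -4.1 kcal/mol for the 3,5-difluorophenyl member between electronic energy and free energy; the gap, the 3,5-difluorophenyl member's barrier less the 4-methoxyphenyl member's, goes from -0.9 kcal/mol to -1.3 kcal/mol: a move of 0.4 kcal/mol.

With 202 pairs of 157 reactions of this class counted, the same change of the kind of energy moves a barrier by 3.7 kcal/mol in the median and a pair's gap by 0.2 kcal/mol, sizes without sign; eight of ten gaps move by 0.5 kcal/mol or less; the order that is called in electronic energy, in 95 pairs, stands in free energy in 82, is turned round in none and is too close to call in 13; the count takes in this pair too.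

As for a further pair of this class, the gap in free energy is estimated as the gap in electronic energy, plus or minus 0.5 kcal/mol in eight cases of ten; the barriers themselves move at least twice as far: 3.7 kcal/mol in the median against 0.2 kcal/mol; the 0.5 kcal/mol comes from the spread of the gaps' moves and says nothing of the error of the harmonic treatment.

With 0.4 kcal/mol, the move of this pair's gap lies within the allowance of 0.5 kcal/mol; the order of the two is too close to call in electronic energy and called in free energy, with the 3,5-difluorophenyl member the lower.

How often such an estimate holds was counted on some computed cases of the class; for further cases it may hold less often.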